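Student: When someone quotes "the barrier" of this cycloaddition, which number do they mean?

Tutor: Start with the drawn molecules, `[CH2:7]=[CH:8][CH:9]=[CH2:4]` and `CO/[CH:5]=[CH:6]/C#N`. The four-carbon chain carries only hydrogens, with C7 and C4 as its methylene ends. In the alkene, C5 bears the methoxy group and C6 bears the cyano group. C7-C5 forms and C4-C6 forms, which gives the ring of `CO[C@@H:5]1[CH2:7][CH:8]=[CH:9][CH2:4][C@H:6]1C#N`. C7-C8, C9-C4 and C5-C6 each drop to a single bond, while C8-C9 rises to a double bond. At the exo transition state the reacting atoms form a ring of six.

A forecaster who saw only the structures reasoned that the cyano group would pull electron density from the alkene and make the addition feasible. It reasoned that the methoxy group would push density back and partly undo this help. The forecaster argued that the chain would also have to pay for curling into its less stable shape. For the reaction energy, the forecaster reasoned that trading two pi bonds for two sigma bonds should release much energy, and that the conjugation given up by the alkene should take a small part of it away.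

Now a convention is needed: unless something else is named, an energy here is an electronic energy at ωB97M-V/def2-TZVP on geometries from B3LYP-D3(BJ)/def2-SVP in the gas phase, and a barrier is counted from the separated molecules. For the saddle point the calculation finds a 26.5 kcal/mol barrier in electronic energy above the separated molecules at ωB97M-V/def2-TZVP//B3LYP-D3(BJ)/def2-SVP in the gas phase. On the height of the climb, the blind forecast of 22.0 kcal/mol for the barrier in electronic energy above the separated molecules at ωB97M-V/def2-TZVP//B3LYP-D3(BJ)/def2-SVP in the gas phase came out 4.5 kcal/mol too low. The blind forecast of -40.0 kcal/mol for the reaction energy in electronic energy between the separate, relaxed molecules of the two sides at ωB97M-V/def2-TZVP//B3LYP-D3(BJ)/def2-SVP in the gas phase came out 0.9 kcal/mol too high, which counts as a hit.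

Next, change the kind of energy. With zero-point energy included one has a 28.1 kcal/mol barrier in electronic energy with zero-point energy above the separated molecules at ωB97M-V/def2-TZVP//B3LYP-D3(BJ)/def2-SVP in the gas phase. The thermal terms then give a 27.2 kcal/mol barrier in enthalpy above the separated molecules at ωB97M-V/def2-TZVP//B3LYP-D3(BJ)/def2-SVP in the gas phase. The following kind is a 40.6 kcal/mol barrier in free energy (harmonic, 1 atm) above the separated molecules at ωB97M-V/def2-TZVP//B3LYP-D3(BJ)/def2-SVP in the gas phase. The treatment of low modes after Grimme lets the entropy of each vibration lie between that of a harmonic oscillator and that of a free rotor, closer to the rotor the softer the vibration, while zero-point energy and enthalpy stay harmonic. Treated this way, the same saddle point has a 41.0 kcal/mol barrier in free energy (low modes after Grimme, 1 atm) above the separated molecules at ωB97M-V/def2-TZVP//B3LYP-D3(BJ)/def2-SVP in the gas phase. With the other standard state, the harmonic treatment yields a 38.7 kcal/mol barrier in free energy (harmonic, 1 M) above the separated molecules at ωB97M-V/def2-TZVP//B3LYP-D3(BJ)/def2-SVP in the gas phase.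

Then the level of theory: with the saddle point and the minima on both sides kept as optimised at B3LYP-D3(BJ)/def2-SVP, the barrier in electronic energy above the separated molecules in the gas phase comes to 20.7 kcal/mol at B3LYP-D3(BJ)/def2-SVP, 24.1 kcal/mol at B3LYP-D3(BJ)/def2-TZVP, 20.7 kcal/mol at PBE0-D3(BJ)/def2-TZVP, 25.8 kcal/mol at ωB97X-D/6-311+G(d,p) and 26.5 kcal/mol at ωB97M-V/def2-TZVP. Against the geometry's own level, going from B3LYP-D3(BJ)/def2-SVP to B3LYP-D3(BJ)/def2-TZVP//B3LYP-D3(BJ)/def2-SVP, in electronic energy in the gas phase, raises the barrier, counted from the separated molecules, by 3.4 kcal/mol. Likewise, going from B3LYP-D3(BJ)/def2-SVP to ωB97X-D/6-311+G(d,p)//B3LYP-D3(BJ)/def2-SVP, in electronic energy in the gas phase, raises the barrier, counted from the separated molecules, by 5.1 kcal/mol.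

The medium comes at the end. For acetonitrile, going from the gas phase to a conductor-like polarizable continuum model of acetonitrile at B3LYP-D3(BJ)/def2-SVP, in electronic energy, raises the barrier, counted from the separated molecules, by 1.2 kcal/mol. For toluene, going from the gas phase to the SMD (solvation model based on density) continuum model of toluene at B3LYP-D3(BJ)/def2-SVP, in electronic energy, moves the barrier, counted from the separated molecules, by 0.6 kcal/mol, which counts as about the same.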